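What the forecaster had before it in this case was limited, and those limits frame all that follows. It could see the two structures, the bonds that change, the level, the medium and what was asked; it could see no number of the calculation, neither an energy nor a distance nor a charge.

The reaction as drawn is `C[C:2](/[CH:5]=[N:8]/Cc1ccccc1)=[N+:1]=[N-:9]>>C[c:2]1[cH:5][n:8](Cc2ccccc2)[n:9][n:1]1`. The step drawn here, read from left to right, is a ring closure of an alpha-diazoimine to a 1,2,3-triazole.

On the left, C2 carries the methyl group and the diazo unit, in which N1 is bonded to C2 and N9 is the terminal nitrogen. C5 joins C2 to the imine nitrogen N8, and N8 bears the benzyl group. N8-N9 is the one bond drawn as forming, and it closes the chain. C5-C2, N8-C5 and N1-N9 are present on both sides. On the right stands a five-membered ring of two carbons and three nitrogens, with the methyl group and the benzyl group still attached. Nothing leaves the molecule on the way across.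

The forecaster reasoned that the lone pair on N8 would reach N9 and that the pi density would reorganize around the ring. The forecaster assumed that the benzyl group would stay a spectator and keep that lone pair available. The geometry of the imine was expected to turn the lone pair toward the diazo side. N8 and N9 should then lie close after a turn about C2-C5, and the closure should need no large motion. A weak push from the methyl group was thought to help carry electron density out toward N9. The forecaster argued that the new ring should make the reaction strongly downhill. The forecaster reasoned that such a closure should have a reactant-like transition state, with a long and partly formed N8-N9 contact and with ring atoms that should stay near their open-chain bond lengths. The forecaster inferred a figure for the enthalpy barrier from this, and it inferred a figure for the N8-N9 separation at the transition state. The forecaster judged that transition state to be early.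

Energies are the first thing that a reader of the structures cannot supply. For these, barriers are counted from the reactant at its lowest located minimum; unless something else is named they are given in enthalpy, in the gas phase, at ωB97M-V/def2-TZVP//B3LYP-D3(BJ)/def2-SVP. For the step as a whole, the calculation arrives at a reaction energy in enthalpy between the separate, relaxed molecules of the two sides at ωB97M-V/def2-TZVP//B3LYP-D3(BJ)/def2-SVP in the gas phase that comes to -27.6 kcal/mol. The climb from the reactant comes next, at five settings. The barrier in enthalpy above the reactant at its lowest located minimum in the gas phase, always with the saddle point and the minima on both sides as optimised at B3LYP-D3(BJ)/def2-SVP, comes to 8.7 kcal/mol at B3LYP-D3(BJ)/def2-SVP, 7.9 kcal/mol at B3LYP-D3(BJ)/6-31G(d), 11.3 kcal/mol at M06-2X/6-311+G(d,p), 12.3 kcal/mol at M06-2X/def2-TZVP and 9.4 kcal/mol at ωB97M-V/def2-TZVP. The blind forecast of 14.0 kcal/mol for the barrier in enthalpy above the reactant at its lowest located minimum at ωB97M-V/def2-TZVP//B3LYP-D3(BJ)/def2-SVP in the gas phase came out 4.6 kcal/mol too high.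

The medium is the remaining question for the barrier. Going from the gas phase to the SMD (solvation model based on density) continuum model of acetonitrile at B3LYP-D3(BJ)/def2-SVP, in electronic energy, moves the barrier, counted from the reactant at its lowest located minimum, by 0.3 kcal/mol, which counts as about the same. Going from the gas phase to the SMD (solvation model based on density) continuum model of toluene at B3LYP-D3(BJ)/def2-SVP, in electronic energy, moves the barrier, counted from the reactant at its lowest located minimum, by 0.1 kcal/mol, which counts as about the same.

The closing contact is the next thing to look at in the geometry. The finished ring has an N8-N9 distance of 1.34 Å at the product end of the path. The saddle point has an N8-N9 distance of 2.29 Å at the transition state. For this contact, the forecast of 2.10 Å for N8-N9 came out 0.19 Å too short.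

The electronic description of the same path comes next, and here the bond orders are of Wiberg's kind, in the IAO basis and the charges are IAO charges, at B3LYP-D3(BJ)/def2-SVP. The charge at the attacking nitrogen runs from -0.31 e on N8 at the reactant end of the path to -0.28 e on N8 at the transition state. At the terminal nitrogen the corresponding values are -0.10 e on N9 at the reactant end of the path and -0.06 e on N9 at the transition state.

How far have the bonds come at the saddle point? The new contact has an N8-N9 bond order of 0.31, and N8-N9 has made 20% of its change in bond order. Around the ring, the same structure has a C5-C2 bond order of 1.18, an N8-C5 bond order of 1.72 and an N1-N9 bond order of 2.20. Along the path the bonds change in one stage. On the look of the saddle point, the blind forecast that the transition state would be early holds: the transition state is early.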